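How high is the barrier of this step, and which of the many quoted numbers do I call the barrier?

Let us begin with the drawing: `FC(F)[S@@:5]([CH2:2][CH:4]=[CH2:7])=[O:8]>>FC(F)[S:5][O:8][CH2:7][CH:4]=[CH2:2]`. Sulfur S5 carries the oxygen O8, a difluoromethyl group and the allyl chain through C2. C4 stands next to C2, and the double bond runs from C4 to the methylene end C7.

Reading to the right, C7-O8 forms and C2-S5 breaks. C4-C2 rises to a double bond, C7-C4 drops to a single bond, and S5-O8 drops to a single bond. At the transition state S5, O8, C7, C4 and C2 form a ring of five atoms.

As drawn, from left to right, this step is a [2,3]-sigmatropic rearrangement of an allylic sulfoxide or selenoxide (the Mislow-Evans type).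

The forecaster reasoned that a sulfoxide should lie below the isomeric sulfenate. It thought that the difluoromethyl group would destabilize the positively polarized sulfur of the reactant, and that this would narrow the gap and leave the step uphill. The forecaster expected a compact cyclic transition state with the allyl fragment delocalized over C2, C4 and C7. It reasoned that the uphill direction would push the barrier up somewhat. It judged that the electron-poor sulfur would stretch C2-S5 more easily and make O8 less nucleophilic toward C7. It expected these two effects to cancel.

Now we can put a number on the climb. The setting, unless another is named: electronic energy, ωB97M-V/def2-TZVP//B3LYP-D3(BJ)/def2-SVP, the gas phase, with a barrier measured from the reactant at its lowest located minimum.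

The calculation finds a 24.9 kcal/mol barrier in electronic energy above the reactant at its lowest located minimum at ωB97M-V/def2-TZVP//B3LYP-D3(BJ)/def2-SVP in the gas phase. The blind forecast of 24.0 kcal/mol for the barrier in electronic energy above the reactant at its lowest located minimum at ωB97M-V/def2-TZVP//B3LYP-D3(BJ)/def2-SVP in the gas phase was 0.9 kcal/mol too low, which counts as a hit.

That is the bare electronic number, and we can now go through the other kinds of energy one at a time. Zero-point energy is the vibrational energy that a molecule keeps even in its lowest vibrational state. With that term included, the saddle point stands at a 24.3 kcal/mol barrier in electronic energy with zero-point energy above the reactant at its lowest located minimum at ωB97M-V/def2-TZVP//B3LYP-D3(BJ)/def2-SVP in the gas phase. At B3LYP-D3(BJ)/def2-SVP in the gas phase, electronic energy with zero-point energy in place of electronic energy moves the barrier, counted from the reactant at its lowest located minimum, by 0.6 kcal/mol: the two values count as about the same.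

Enthalpy comes next and gives a 23.9 kcal/mol barrier in enthalpy above the reactant at its lowest located minimum at ωB97M-V/def2-TZVP//B3LYP-D3(BJ)/def2-SVP in the gas phase. Passing to free energy, we reach a 24.8 kcal/mol barrier in free energy (harmonic, 1 atm) above the reactant at its lowest located minimum at ωB97M-V/def2-TZVP//B3LYP-D3(BJ)/def2-SVP in the gas phase. At B3LYP-D3(BJ)/def2-SVP in the gas phase, free energy (harmonic, 1 atm) in place of electronic energy moves the barrier, counted from the reactant at its lowest located minimum, by 0.1 kcal/mol: the two values count as about the same. The treatment of the low modes brings a 24.7 kcal/mol barrier in free energy (low modes after Grimme, 1 atm) above the reactant at its lowest located minimum at ωB97M-V/def2-TZVP//B3LYP-D3(BJ)/def2-SVP in the gas phase.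

The standard state is the remaining choice. Switching it in the harmonic treatment yields a 24.8 kcal/mol barrier in free energy (harmonic, 1 M) above the reactant at its lowest located minimum at ωB97M-V/def2-TZVP//B3LYP-D3(BJ)/def2-SVP in the gas phase. Its partner with the treated low modes is a 24.7 kcal/mol barrier in free energy (low modes after Grimme, 1 M) above the reactant at its lowest located minimum at ωB97M-V/def2-TZVP//B3LYP-D3(BJ)/def2-SVP in the gas phase.

The path ends at the product `C=CCOSC(F)F`. This step has a reaction energy of -11.3 kcal/mol in electronic energy between the minima at the two ends of the path at B3LYP-D3(BJ)/def2-SVP in the gas phase. The path shows a reaction energy of -1.6 kcal/mol in electronic energy between the minima at the two ends of the path at ωB97M-V/def2-TZVP//B3LYP-D3(BJ)/def2-SVP in the gas phase. The calculation reports a reaction energy of -1.6 kcal/mol in electronic energy between the reactant and the product, each at its lowest located minimum at ωB97M-V/def2-TZVP//B3LYP-D3(BJ)/def2-SVP in the gas phase. The blind forecast of 4.0 kcal/mol for the reaction energy in electronic energy between the reactant and the product, each at its lowest located minimum at ωB97M-V/def2-TZVP//B3LYP-D3(BJ)/def2-SVP in the gas phase was 5.6 kcal/mol too high. By experiment, the equilibrium between an allylic sulfoxide and its sulfenate usually lies on the side of the sulfoxide.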